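`[CH2:3]=[CH:1][CH:8]=[CH2:2].C1CC1[CH:6]=[O:4]>>C1CC1[C@@H:6]1[CH2:3][CH:1]=[CH:8][CH2:2][O:4]1`

`[CH2:3]=[CH:1][CH:8]=[CH2:2].CC(C)[CH:6]=[O:4]>>CC(C)[C@H:6]1[CH2:3][CH:1]=[CH:8][CH2:2][O:4]1`

As drawn, from left to right, either reaction is a hetero-Diels-Alder reaction of a diene with a heterodienophile.

In both reactions the diene is butadiene, its four carbons running C3, C1, C8, C2, and the partner is an aldehyde whose carbonyl group is C6 and O4. The new bonds are also the same: C3-C6 forms at one end of the diene and C2-O4 forms at the other, and no bond is drawn as breaking. C6-O4 drops to a single bond, C3-C1 and C8-C2 drop to single bonds, and C1-C8 rises to a double bond. One group changes, and it sits directly on C6, an atom that gains a bond. In the cyclopropyl member, C6 carries a three-membered carbon ring, joined through one ring carbon; in the isopropyl member, C6 carries a carbon bearing two methyl groups. Each product is a six-membered ring of O4, C6, C3, C1, C8 and C2, a dihydropyran with its double bond at C1-C8 and the varied group on C6.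

Gaps of 1.0 kcal/mol or less are left uncalled; all barriers here are electronic energies in the gas phase; the geometries come from B3LYP-D3(BJ)/def2-SVP for both levels; the zero of both barriers is the separated molecules.

At B3LYP-D3(BJ)/def2-SVP one finds a barrier of 24.4 kcal/mol for the cyclopropyl member and of 21.7 kcal/mol for the isopropyl member; the isopropyl member's is the lower by 2.7 kcal/mol.

The cyclopropyl member's barrier stands at 29.0 kcal/mol and the isopropyl member's at 26.6 kcal/mol at ωB97M-V/def2-TZVP, a gap of 2.4 kcal/mol with the isopropyl member as the lower.

Between B3LYP-D3(BJ)/def2-SVP and ωB97M-V/def2-TZVP the two barriers move by +4.6 kcal/mol (the cyclopropyl member) and +4.9 kcal/mol (the isopropyl member); the gap between the two, counted as the isopropyl member's barrier less the cyclopropyl member's, changes from -2.7 kcal/mol to -2.4 kcal/mol, by 0.3 kcal/mol.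

With 509 pairs of 516 reactions of this class counted, the sizes of the moves have these medians: 5.1 kcal/mol for a barrier, 0.5 kcal/mol for a gap; for eight of ten gaps the move is 0.9 kcal/mol or less; counted over the 357 pairs whose gap is called at B3LYP-D3(BJ)/def2-SVP: the same order at ωB97M-V/def2-TZVP in 331, the other order in 1, too close to call in 25; this pair is among those counted.

As for a further pair of this class, the gap at B3LYP-D3(BJ)/def2-SVP carries over to ωB97M-V/def2-TZVP as it is, within 0.9 kcal/mol in eight cases of ten; a single barrier is another matter: its median move, 5.1 kcal/mol, is at least twice the gap's, 0.5 kcal/mol; what is counted is how the change of level carries through a pair, not the error of either level.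

Here the gap moves by 0.3 kcal/mol and so lies within the 0.9 kcal/mol that eight of ten keep; the pair's order holds: the isopropyl member has the lower barrier at B3LYP-D3(BJ)/def2-SVP and at ωB97M-V/def2-TZVP.

How often such an estimate holds was counted on some computed cases of the class; for further cases it may hold less often.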